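Faced with `[NH2+:7]([C@H]1c2n(cnc2NC(N)=N1)C=C=CCO)[C@:6](OC(C)(C)C)([O-:10])Oc1ccccc1.[c:3]1(cccc[nH:8]1)=[O:1]>>c1c(O[C@@:6]([OH:10])([NH:7][C@H]2c3c(NC(N)=N2)ncn3C=C=CCO)OC(C)(C)C)cccc1.[c:3]1([OH:1])cccc[n:8]1`, the forecaster thought that a bare oxide next to an ammonium centre would be very unfavourable in the gas phase.

What do the structures show? C6 carries a tert-butoxy group, a phenoxy group, O10 and N7. O10 bears a negative formal charge, and N7 bears a positive one and holds H7. The second partner is a six-membered ring. In it, N8 holds H8 and C3 carries O1. Two bonds form, O10-H8 and H7-O1. Two bonds break, N7-H7 and N8-H8. In the products neither O10 nor N7 bears a formal charge, and the ring has become a hydroxypyridine with the former H7 on O1. The drawing shows a proton relay through 2-pyridone which converts a zwitterionic tetrahedral adduct into the neutral form.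

What should such a step cost? The forecaster reasoned that neutralising the two charges would release a lot of energy. The step should be strongly downhill even after paying for the tautomerisation of the pyridone. The forecaster judged the ring geometry to be nearly ideal for both transfers. Little heavy-atom reorganisation should be needed, so the forecaster expected an early and shallow barrier.

Where should H8 sit at the transition state? The forecaster argued that O10 would be by far the strongest base present. H8 should sit near the middle of its transfer and somewhat closer to the oxygen. The forecaster reasoned that the basicity of O10 and the shorter bonds that hydrogen forms to oxygen would put it there. It expected a clearly stretched N8-H8 bond and an O10-H8 distance shorter than that stretched bond.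

Now the calculation, and the height of the barrier. The neural network potential OrbMol v2 provided energies and geometries. Gas-phase electronic energy is meant, counted from the reactant-side minimum; in that minimum the molecules lie together as one complex.

For the proton relay drawn above, the calculation arrives at a barrier that comes to 6.8 kcal/mol. The blind forecast of 2.5 kcal/mol for the barrier turned out 4.3 kcal/mol too low. The start is one located arrangement of the partners, in one conformer, which need not be the lowest.

What does the step yield as a whole? The computed balance is a reaction energy that comes to -2.2 kcal/mol from the first minimum to the last, where the products stay together as one complex. At this level, and from complex to complex, the step is less downhill than the forecaster expected.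

What does the saddle point look like? GFN2-xTB supplied the bond orders, of Wiberg's kind.

Take the proton H7, which is bonded to N7 in the reactant and to O1 in the product. The reactant has N7-H7 measuring 1.05 Å in the path's first minimum. The saddle point has an N7-H7 length of 1.35 Å at the transition state and H7-O1 at 1.17 Å at the transition state. Its bond orders there are given by N7-H7 with a bond order of 0.37 and H7-O1 with a bond order of 0.48. The product has H7-O1 of length 0.99 Å in the path's last minimum.

What of the heavy atoms next to the two protons? The saddle point has C6-O10 with a bond order of 1.20 at the transition state and O1-C3 with a bond order of 1.32.

That leaves H8, which is bonded to N8 in the reactant and to O10 in the product. Its two bond orders in the computed saddle point are given by N8-H8 with a bond order of 0.63 in the transition state and O10-H8 with a bond order of 0.25.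

The lengths come next. The reactant has N8-H8 of length 1.04 Å at the reactant end. The computed saddle point shows N8-H8 at 1.13 Å at the saddle point. The guess of 1.30 Å for N8-H8 turned out 0.17 Å too long.

On the oxygen side, the product has an O10-H8 separation of 1.00 Å at the end of the path. The saddle point has an O10-H8 length of 1.38 Å at the transition state. The guess of 1.18 Å for O10-H8 lay 0.20 Å too short. The potential was trained to match ωB97M-V with def2-TZVPD. A shift fitted to DFT on related steps lowered the energy of the saddle point by three tenths of a kcal/mol. Zero-point energy is not part of the electronic energies, and a hydrogen moves in this step.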